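Question: which numbers can all be called the barrier of the rearrangement `CO/[CH:1]=[CH:6]/[CH2:7][O:9][C:2](C)=[CH2:3]>>CO[C@H:1]([CH2:3][C:2](C)=[O:9])[CH:6]=[CH2:7]`?

The reactant `[CH2:3]=[C:2](C)[O:9][CH2:7]/[CH:6]=[CH:1]/OC` carries a methoxy group on C1 and a methyl group on C2, and O9 links C2 to the methylene carbon C7. C3-C1 forms and O9-C7 breaks. C2-O9 rises to a double bond and C7-C6 rises to a double bond. C3-C2 drops to a single bond and C6-C1 drops to a single bond. The product `[CH2:7]=[CH:6][C@@H:1]([CH2:3][C:2](C)=[O:9])OC` is a methyl ketone with a vinyl group on C1. At the transition state the reacting atoms form a ring of six atoms, a chair.

The forecaster reasoned that the methyl group on C2 would strengthen the pull toward the carbonyl product and would take something off the barrier of the unsubstituted parent. It reasoned that the methoxy group on C1 should steady positive character on the allyl side as the carbon-oxygen bond loosens, so the barrier should come down further. For the reaction energy the forecaster expected a strong release from turning an enol ether into a ketone. It thought that the loss of conjugation between the methoxy group and the neighbouring double bond would cost part of that release.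

The convention comes next: the level is ωB97M-V/def2-TZVP//B3LYP-D3(BJ)/def2-SVP in the gas phase and the energies are given in electronic energy, unless something else is named; a barrier is counted from the reactant at its lowest located minimum. For the saddle point the calculation gives a 32.9 kcal/mol barrier in electronic energy above the reactant at its lowest located minimum at ωB97M-V/def2-TZVP//B3LYP-D3(BJ)/def2-SVP in the gas phase. The blind forecast of 25.0 kcal/mol for the barrier in electronic energy above the reactant at its lowest located minimum at ωB97M-V/def2-TZVP//B3LYP-D3(BJ)/def2-SVP in the gas phase came out 7.9 kcal/mol too low. The two sides of the equation are separated by a reaction energy of -16.1 kcal/mol in electronic energy between the separate, relaxed molecules of the two sides at ωB97M-V/def2-TZVP//B3LYP-D3(BJ)/def2-SVP in the gas phase. On that quantity, the blind forecast of -18.0 kcal/mol for the reaction energy in electronic energy between the separate, relaxed molecules of the two sides at ωB97M-V/def2-TZVP//B3LYP-D3(BJ)/def2-SVP in the gas phase came out 1.9 kcal/mol too low, which counts as a hit.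

Now the kind of energy is varied. With vibrations in their ground level, going from electronic energy to electronic energy with zero-point energy at B3LYP-D3(BJ)/def2-SVP in the gas phase lowers the barrier, counted from the reactant at its lowest located minimum, by 1.6 kcal/mol. The enthalpy of activation is the difference in heat content between the saddle point and the reactant, thermal terms included. The same saddle point then has a 31.0 kcal/mol barrier in enthalpy above the reactant at its lowest located minimum at ωB97M-V/def2-TZVP//B3LYP-D3(BJ)/def2-SVP in the gas phase. The next kind yields a 32.5 kcal/mol barrier in free energy (harmonic, 1 atm) above the reactant at its lowest located minimum at ωB97M-V/def2-TZVP//B3LYP-D3(BJ)/def2-SVP in the gas phase. Another treatment of the low modes leads to a 31.9 kcal/mol barrier in free energy (low modes after Grimme, 1 atm) above the reactant at its lowest located minimum at ωB97M-V/def2-TZVP//B3LYP-D3(BJ)/def2-SVP in the gas phase. With the other standard state the value is a 31.9 kcal/mol barrier in free energy (low modes after Grimme, 1 M) above the reactant at its lowest located minimum at ωB97M-V/def2-TZVP//B3LYP-D3(BJ)/def2-SVP in the gas phase.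

There remains the starting point of the count. Here the step has a 29.2 kcal/mol barrier in electronic energy above the minimum at the reactant end of the path at ωB97M-V/def2-TZVP//B3LYP-D3(BJ)/def2-SVP in the gas phase.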